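How high is the barrier of this step, and what does its number depend on?

The reaction is `CC[N:5]=[N+:4]=[N-:8].c1cncc(C[C:7]#[CH:3])c1>>CC[n:5]1[n:4][n:8][cH:3][c:7]1Cc1cccnc1`. The ethyl group sits on N5, at one end of the azide chain, N4 is the central nitrogen with the formal positive charge, and N8 at the other end carries the formal negative charge. C7 bears a methylene group that links it to a pyridine ring, and C3 bears a hydrogen. Two bonds form, N5-C7 and N8-C3. The product has a five-membered ring of three nitrogens and two carbons.

As drawn, from left to right, this step is a 1,3-dipolar cycloaddition of an azide to an alkyne.

The forecaster reasoned that the saturated methylene carbon would insulate the triple bond from the pyridine ring. It reasoned that the alkyne would then count as unactivated and that the alkyl group of the azide would be mildly donating. From these structures one would expect a sluggish addition. The forecaster reasoned that the reaction energy should be strongly negative because two pi bonds would give way to two sigma bonds in a new ring, and that the charge separation of the azide would be relieved.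

The level is ωB97M-V/def2-TZVP//B3LYP-D3(BJ)/def2-SVP in the gas phase, the energies are given in electronic energy and a barrier is counted from the separated molecules, unless something else is named. On this convention the calculation arrives at a barrier that comes to 16.6 kcal/mol in electronic energy above the separated molecules at ωB97M-V/def2-TZVP//B3LYP-D3(BJ)/def2-SVP in the gas phase. The blind forecast of 26.0 kcal/mol for the barrier in electronic energy above the separated molecules at ωB97M-V/def2-TZVP//B3LYP-D3(BJ)/def2-SVP in the gas phase lies 9.4 kcal/mol over the calculated value.

The same saddle point can be read in other kinds of energy. With the zero-point term it stands at a barrier that comes to 17.4 kcal/mol in electronic energy with zero-point energy above the separated molecules at ωB97M-V/def2-TZVP//B3LYP-D3(BJ)/def2-SVP in the gas phase. Enthalpy brings a barrier that comes to 17.0 kcal/mol in enthalpy above the separated molecules at ωB97M-V/def2-TZVP//B3LYP-D3(BJ)/def2-SVP in the gas phase. Free energy is the next kind. Going from electronic energy to free energy (harmonic, 1 atm) at B3LYP-D3(BJ)/def2-SVP in the gas phase raises the barrier, counted from the separated molecules, by 14.2 kcal/mol. The harmonic treatment at the full level yields a barrier that comes to 30.8 kcal/mol in free energy (harmonic, 1 atm) above the separated molecules at ωB97M-V/def2-TZVP//B3LYP-D3(BJ)/def2-SVP in the gas phase. Treating the low modes after Grimme yields a barrier that comes to 31.3 kcal/mol in free energy (low modes after Grimme, 1 atm) above the separated molecules at ωB97M-V/def2-TZVP//B3LYP-D3(BJ)/def2-SVP in the gas phase.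

The standard state names the reference to which a free energy is tied: for molecules dissolved in a liquid that is a fixed molar concentration of each species, and for a gas a fixed pressure. On the molar reference the two free energies read as a barrier that comes to 28.9 kcal/mol in free energy (harmonic, 1 M) above the separated molecules at ωB97M-V/def2-TZVP//B3LYP-D3(BJ)/def2-SVP in the gas phase and a barrier that comes to 29.4 kcal/mol in free energy (low modes after Grimme, 1 M) above the separated molecules at ωB97M-V/def2-TZVP//B3LYP-D3(BJ)/def2-SVP in the gas phase.

The count can also begin elsewhere, at the complex of the two partners, which is the minimum at the reactant end of the path. From that minimum the climb comes out as a barrier that comes to 23.9 kcal/mol in electronic energy above the complex of the two partners at ωB97M-V/def2-TZVP//B3LYP-D3(BJ)/def2-SVP in the gas phase. Counted from the complex of the two partners the barrier in electronic energy at B3LYP-D3(BJ)/def2-SVP in the gas phase is 8.7 kcal/mol higher than counted from the separated molecules. One caution: in a basis of this size each partner borrows the other's basis functions once the two are close, which lowers the complex and the transition state by a few kcal/mol against the separated molecules (basis-set superposition). From the same complex, the treatment after Grimme has a barrier that comes to 25.2 kcal/mol in free energy (low modes after Grimme, 1 atm) above the complex of the two partners at ωB97M-V/def2-TZVP//B3LYP-D3(BJ)/def2-SVP in the gas phase.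

Now to where the step leads. The path ends with a reaction energy that comes to -70.6 kcal/mol in electronic energy between the minima at the two ends of the path at ωB97M-V/def2-TZVP//B3LYP-D3(BJ)/def2-SVP in the gas phase. The geometry method reports a reaction energy that comes to -69.4 kcal/mol in electronic energy between the minima at the two ends of the path at B3LYP-D3(BJ)/def2-SVP in the gas phase. The step also shows a reaction energy that comes to -77.9 kcal/mol in electronic energy between the separate, relaxed molecules of the two sides at ωB97M-V/def2-TZVP//B3LYP-D3(BJ)/def2-SVP in the gas phase. The blind forecast of -60.0 kcal/mol for the reaction energy in electronic energy between the separate, relaxed molecules of the two sides at ωB97M-V/def2-TZVP//B3LYP-D3(BJ)/def2-SVP in the gas phase lies 17.9 kcal/mol over the calculated value.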